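`[H]/[N:1]=[CH:7]\C(O)[CH:3](N)[OH:5]`

Two bonds have to be made, C7-H3 and N1-H5, and two have to be broken, C3-H3 and O5-H5. This can be read off the labelled reaction `[H]/[N:1]=[CH:7]\C(O)[CH:3](N)[OH:5]>>N[C:3](C(O)[CH2:7][NH2:1])=[O:5]`.

What do these four changes do to the molecule? In the reactant `[H]/[N:1]=[CH:7]\C(O)[CH:3](N)[OH:5]`, C3 carries an amino group, the hydroxyl oxygen O5 and the hydrogen H3. The imine carbon C7 is doubly bonded to N1. Both hydrogens leave the C3 end and arrive at the imine end. C3-O5 rises to a double bond, C7-N1 drops to a single bond, and the product is `NCC(O)C(N)=O`, with an amide group on one side and an aminomethyl group on the other.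

What shape does the saddle point take? There the reacting atoms form a ring of six atoms: N1, H5, O5, C3, H3 and C7. The saddle point and the minima on both sides of it were optimised at B3LYP-D3(BJ)/def2-SVP; each of the other levels is a single point on those geometries.

How high is the barrier of this double hydrogen transfer, and how far does the number depend on the level that is asked? A convention comes ahead of any energy: barriers are counted from the minimum at the reactant end of the path; unless something else is named they are given in electronic energy, in the gas phase, at B3LYP-D3(BJ)/def2-SVP.

What does the dispersion term do here? The calculation finds that at B3LYP-D3(BJ)/def2-SVP, in electronic energy, the D3(BJ) dispersion term moves the barrier, counted from the minimum at the reactant end of the path, by 0.5 kcal/mol, which counts as about the same.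

What does the other level do to the same barrier? Set against B3LYP-D3(BJ)/def2-SVP, ωB97M-V/def2-TZVP//B3LYP-D3(BJ)/def2-SVP raises the barrier, counted from the minimum at the reactant end of the path, by 5.9 kcal/mol, both in electronic energy in the gas phase.

Which barriers stand behind these shifts? In the calculation, with the saddle point and the minima on both sides kept as optimised at B3LYP-D3(BJ)/def2-SVP, the barrier in electronic energy above the minimum at the reactant end of the path in the gas phase comes to 54.4 kcal/mol at B3LYP-D3(BJ)/def2-SVP, 54.9 kcal/mol at B3LYP/def2-SVP and 60.3 kcal/mol at ωB97M-V/def2-TZVP.

What does the transfer yield in energy between the two minima? At the geometry's own level the result is a reaction energy of -33.8 kcal/mol in electronic energy between the minima at the two ends of the path at B3LYP-D3(BJ)/def2-SVP in the gas phase. With the dispersion term left out there is a reaction energy of -33.9 kcal/mol in electronic energy between the minima at the two ends of the path at B3LYP/def2-SVP//B3LYP-D3(BJ)/def2-SVP in the gas phase. The remaining level gives a reaction energy of -29.8 kcal/mol in electronic energy between the minima at the two ends of the path at ωB97M-V/def2-TZVP//B3LYP-D3(BJ)/def2-SVP in the gas phase.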